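`[Au+:4]<-1(<-[C:3](C)#[C:2]1c1cc(-c2c(c(N)sc2)C(OCC)=O)ccc1[NH2:5])<-[P:1](C)(C)C`

The aryl ring comes through this step untouched. The thiophene with its amino group and ethyl ester stays as well, and C3 keeps its methyl. Here is the whole step: `[Au+:4]<-1(<-[C:3](C)#[C:2]1c1cc(-c2c(c(N)sc2)C(OCC)=O)ccc1[NH2:5])<-[P:1](C)(C)C>>[Au:4](<-[P:1](C)(C)C)[C:2]1c2cc(ccc2[NH2+:5][C:3]=1C)-c1c(C(OCC)=O)c(N)sc1`

The step is the attack of an ortho heteroatom on an aryl alkyne bound to gold. Arrows in the drawing mark atoms through which ligands lend electrons to the metal, and arrows from neighbouring carbons stand together for one side-on hold. At the start Au4 holds trimethylphosphine. Beside it I find the alkyne C2-C3. N5 is an amine on the aryl ring, on the carbon next to the one bearing C2. By the drawing, C3-N5 forms, and Au4-C3 breaks. I read the final form: C2 keeps Au4, and N5 keeps both hydrogens and takes the charge. A neural network potential named OrbMol v2 provided both geometries and energies. The whole is a cation with one charge, treated without a counterion.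

The forecaster was given the structures, the type of step, the method and a remark on the start, and no number. The forecaster judged the compact, strongly donating phosphine a mixed blessing: it tamed the cationic gold's appetite for electrons, yet it promised firm support for the vinyl gold product at almost no steric price. The forecaster reasoned that C3, with its methyl group, was able to hold positive charge, which gave attack there good electronic support. N5 seemed a fairly good nucleophile, its lone pair only partly shared with the ring, and the forecaster placed the main cost in geometry, with the alkyne bending and gold slipping toward C2. With no base present, the forecaster expected both hydrogens to stay on N5 in an ammonium-like centre, and it judged that this limited the driving force. Still, it reasoned that trading a side-on alkyne bond for a carbon-nitrogen sigma bond and a strong gold-vinyl bond in an almost unstrained new ring was clearly downhill. It judged the distant thiophene ester only a mild electronic influence. The forecaster settled on a moderate barrier and a fairly early to midway saddle.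

Now the calculation. OrbMol v2 approximates ωB97M-V/def2-TZVPD, and a small network trained at this level on similar steps corrected its electronic energies. The electronic energies hold no zero-point energy. Numbers mean gas-phase electronic energy, measured from the starting form, unless said otherwise. The step costs a 14.6 kcal/mol barrier in electronic energy. The barrier belongs to one starting conformer. The guess of 13.0 kcal/mol for the barrier in electronic energy ended up 1.6 kcal/mol too low. I also note a barrier that comes to 20.2 kcal/mol in electronic energy for the way back. The second minimum sits 5.6 kcal/mol below the first in electronic energy. For the end minus the start in electronic energy the guess stood at -10.0 kcal/mol, 4.4 kcal/mol too low. I then read an activation barrier of 15.1 kcal/mol in free energy (298 K, one atmosphere, low modes after Grimme). In free energy at 298 K, end minus start is -2.6 kcal/mol. Thermal terms come from the uncorrected potential.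

I turn to the new bond. C3-N5 passes from 2.33 Å at the top of the barrier to 1.52 Å in the final form. On C3-N5 at the transition state the forecaster gave 2.02 Å, which is 0.31 Å too short. Next comes the gold. At the top of the barrier Au4-C3 stands at 2.89 Å; it is 2.31 Å in the starting form and 3.07 Å in the final form. The guess for Au4-C3 in the transition state, 2.62 Å, ended up 0.27 Å too short. At the top of the barrier Au4-C2 comes to 2.12 Å; it is 2.31 Å in the starting form and 2.07 Å in the final form. I check the alkyne too. C2-C3 runs from 1.23 Å through 1.26 Å at the top of the barrier to 1.33 Å. The angle Au4-C2-C3 passes from 75° in the starting form to 116° at the top of the barrier and to 128° in the final form. Last, I look at the phosphorus side of the gold. At the top of the barrier the angle P1-Au4-C2 is 168°, in the final form 178°. In the starting form Au4-P1 is 2.30 Å, at the top of the barrier 2.30 Å, in the final form 2.31 Å. The remaining steps of the cycle were not calculated.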